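You have two molecules in front of you, so start with what sits where. In `CCC[C:7](=[O:9])[CH:1]=[C:3]=[O:10]` a propyl group stands on the carbonyl carbon C7, which carries O9. C7 is joined to C1, a carbon with one hydrogen, and C1 is doubly bonded to the ketene carbon C3, which ends in O10. In `C[C:6]#[C:8]C` a methyl group stands on each of the two alkyne carbons, C6 and C8. Here is the step as drawn: `CCC[C:7](=[O:9])[CH:1]=[C:3]=[O:10].C[C:6]#[C:8]C>>CCC[c:7]1[o:9][c:6](C)[c:8](C)[c:3](=[O:10])[cH:1]1`. You can read off which two bonds form: O9-C6 and C3-C8. The product `CCCc1cc(=O)c(C)c(C)o1` holds a six-membered ring. The step drawn here, read from left to right, is a [4+2] cycloaddition of an alpha-oxoketene with an alkyne to a 4H-pyran-4-one.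

What might someone expect from these structures alone? The forecaster reasoned that C3 was the most electrophilic site, with its two cumulated double bonds and the acyl group next to it. The forecaster expected C8 to make the first contact with C3, and O9 should reach C6 only later. The forecaster concluded that both bonds would still arise in one stage, with a single transition state and no intermediate. The forecaster argued that an unactivated alkyne would be a poor partner and that losing the triple bond would be costly. That cost should appear in the barrier. The transition state should sit midway along the path.

Now turn to the calculation and follow the atoms. Barriers are counted from the complex of the two partners; unless something else is named they are given in electronic energy, in the gas phase, at B3LYP-D3(BJ)/def2-SVP. Charges are IAO charges and bond orders are Wiberg bond orders in the IAO basis. Keep your eye on the atom pairs O9-C6 and C3-C8: 1% into the stretch of the path in which the bonds change, the electronic energy at B3LYP-D3(BJ)/def2-SVP in the gas phase stands at 13.0 kcal/mol above the complex of the two partners; O9-C6 is 2.57 Å long (bond order 0.02), C3-C8 is 2.47 Å long (0.09).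

Where does the transition state lie? The transition state comes at 35% of the stretch of the path in which the bonds change. The blind forecast that the transition state would be central does not hold: judged by how far the bond changes have come at the transition state, 27% on average (under 40% early, over 60% late), the transition state is early; the per cent of the stretch says where it lies on the way, which is another measure.

Do the two new bonds change together or one after the other? The blind forecast that C3-C8 would change before O9-C6 along the path holds: along the path C3-C8 changes before O9-C6. For the two new bonds in turn, C3-C8 reaches half of its change at 39% of the stretch of the path in which the bonds change, and O9-C6 reaches half of its change at 67% of that stretch. On the shape of the path, the blind forecast that the path would run in one stage holds: along the path the bonds change in one stage.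

How high is the climb? The calculation gives a 27.2 kcal/mol barrier in electronic energy above the complex of the two partners at ωB97M-V/def2-TZVP//B3LYP-D3(BJ)/def2-SVP in the gas phase. The path's own figure is a 20.8 kcal/mol barrier in electronic energy above the complex of the two partners at B3LYP-D3(BJ)/def2-SVP in the gas phase. The blind forecast of 24.0 kcal/mol for the barrier in electronic energy above the complex of the two partners at B3LYP-D3(BJ)/def2-SVP in the gas phase lies 3.2 kcal/mol over the calculated value.

Now return to O9-C6 and C3-C8: 76% into the stretch of the path in which the bonds change, the electronic energy at B3LYP-D3(BJ)/def2-SVP in the gas phase stands at 2.7 kcal/mol above the complex of the two partners; O9-C6 is 1.84 Å long (bond order 0.66), C3-C8 is 1.55 Å long (0.91). At 76% of that stretch the path is not yet at its end: the energy there lies 57.2 kcal/mol above the minimum at the product end of the path. The step has a reaction energy in electronic energy between the minima at the two ends of the path at B3LYP-D3(BJ)/def2-SVP in the gas phase that comes to -54.5 kcal/mol.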